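The forecaster thought of a single pericyclic shift on seeing `C1[CH:3]=[C:9]([O:4][CH2:7][CH:1]=[CH2:6])[C@@H](C1)n1nnc(c1)-c1ccc(F)cc1>>[CH:1]([CH2:6][C@H:3]1[C:9](=[O:4])[C@H](n2cc(-c3ccc(F)cc3)nn2)CC1)=[CH2:7]`. The change drawn is a Claisen shift of an allyl enol ether.

Reading the drawing for my own notes: the reactant carries a five-membered ring, and one ring carbon bears the triazole with its fluorophenyl group. C7-O4 breaks and C6-C3 forms. C9-C3 falls to a single bond, O4-C9 becomes a double bond, C1-C7 becomes double, and C6-C1 becomes single. In the product, C3 carries the allyl chain and C9 is a ketone carbon.

Back to the forecaster. The forecaster pictured a loose transition state with bond breaking ahead of bond making. It expected C7-O4 to be stretched and C6-C3 to be long. For the barrier the forecaster reasoned from the unsubstituted parent. The forecaster thought that the ring substituent on C9 would act as a donor-like alkyl group and lower the barrier slightly. The forecaster judged that the triazole would have only a small effect on the barrier, since it would lack direct conjugation with the reacting atoms. The forecaster concluded that this system should come in slightly under the parent.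

Now the calculation. Note for later: barriers count from the path's first minimum, as gas-phase electronic energy. Both geometries and energies come from the neural network potential OrbMol v2.

How high is the climb? The calculation shows a barrier that comes to 29.3 kcal/mol, and the blind forecast of 28.0 kcal/mol for the barrier lies 1.3 kcal/mol under the calculated value. The step as a whole carries a -17.6 kcal/mol reaction energy between the minima at either end. One initial conformer stands behind the barrier.

Next, the bonds at the saddle point. Bond orders are of Wiberg's kind, computed with GFN2-xTB. On the enol side the transition state shows a bond order of 1.44 for C9-C3 at the transition state, beside a bond order of 1.39 for O4-C9. On the allyl side it shows a bond order of 1.38 for C1-C7, beside a bond order of 1.54 for C6-C1. The saddle point also has a bond order of 0.45 for C7-O4 and a bond order of 0.33 for C6-C3.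

Then the lengths. For the carbon-oxygen bond, the reactant has C7-O4 measuring 1.43 Å at the path's reactant end; the saddle point has C7-O4 of length 1.89 Å at the transition state. The forecast of 2.00 Å for C7-O4 is 0.11 Å longer than the calculated value. Over on the new carbon-carbon bond, the product has a C6-C3 length of 1.54 Å at the product end, and the saddle point has a C6-C3 length of 2.21 Å at the saddle. The forecast of 2.30 Å for C6-C3 is 0.09 Å longer than the calculated value. The potential imitates ωB97M-V/def2-TZVPD. To match DFT on similar steps, the energy of the saddle point was lowered by three tenths of a kcal/mol.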